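What does this sulfonium ylide do on its own, and what margin should I keep on the barrier of a step like it?

Look at the groups around the reacting atoms in the drawing: `CC[S+:7]([CH2:6][CH3:4])[CH-:1]c1cccc([N+](=O)[O-])c1>>[CH2:4]=[CH2:6].CC[S:7][CH2:1]c1cccc([N+](=O)[O-])c1`.

As drawn, from left to right, this step is an alpha',beta elimination of a free sulfonium ylide over five centres, the ylide carbon taking the beta hydrogen, giving an alkene and a sulfide.

The left side is one molecule. S7 carries a formal positive charge and three carbon substituents: C1, C6 and an ethyl group. C1, bonded directly to S7, carries the formal negative charge, one hydrogen and a phenyl ring, and that ring has a nitro group in the meta position. C6 is the methylene carbon of a second ethyl group on S7, and C4, the methyl end of that same group, bears H4 among its three hydrogens. C4 and C1 share no bond as drawn: the path between them runs through C6 and S7.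

Four bonds change between the two sides. The H4-C4 bond breaks and the H4-C1 bond forms. The C6-S7 bond breaks in the same step, and the C4-C6 bond rises to a double bond.

The right side has two molecules. One is the alkene `[CH2:4]=[CH2:6]`, built on the new double bond between C4 and C6. The other is the sulfide `CC[S:7][CH2:1]c1cccc([N+](=O)[O-])c1`, in which S7 bears no formal charge and C1, now a methylene carbon, bears the former H4 beside its ring.

Measured from the reactant at its lowest located minimum, the two barriers share one level, B3LYP-D3(BJ)/def2-SVP, which also gave geometries and harmonic frequencies; the gas counts as ideal, 1 atm, 298.15 K; in this class one molecule passes through the saddle point. The Gibbs free energy of activation is the electronic barrier plus the changes in zero-point energy and thermal enthalpy, plus the entropy term, which is minus the temperature times the change in entropy. This step's barrier is 14.4 kcal/mol in electronic energy and 12.6 kcal/mol in free energy: a correction of -1.8 kcal/mol. Over 62 counted steps of the class: a median correction of -1.9 kcal/mol, -2.4 kcal/mol to -1.3 kcal/mol for four in five; this step's correction lies inside that range. A margin of 0.6 kcal/mol around the electronic barrier less 1.9 kcal/mol took in at least four in five of these steps: keep it for a further step. The rule's answer for this step is 12.5 kcal/mol, the calculated barrier 12.6 kcal/mol; they part by 0.1 kcal/mol: inside the margin. On the same geometries the more reliable ωB97M-V/def2-TZVP gives this step an electronic barrier of 23.7 kcal/mol.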